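Let us put the starting diene on the board: `CO[C:8]([CH2:6][C@H:1](C(F)(F)F)[CH:2]=[CH2:9])=[CH2:4]`. C1 carries the trifluoromethyl group and one hydrogen, and it is bonded to C2 of a vinyl unit whose methylene end is C9. C6 is a methylene carbon, joined to C1 on one side and to C8 on the other. C8 carries the methoxy group, and its double bond runs out to the methylene end C4. We therefore have two double bonds, C2 to C9 and C8 to C4, linked through C1-C6.

Here is the reaction as drawn for one product: `CO[C:8]([CH2:6][C@H:1](C(F)(F)F)[CH:2]=[CH2:9])=[CH2:4]>>CO[C:8](=[CH2:6])[CH2:4][CH2:9]/[CH:2]=[CH:1]/C(F)(F)F`. C9-C4 forms and C1-C6 breaks in the same step. C2-C1 rises to a double bond, C9-C2 drops to a single bond, C6-C8 rises to a double bond, and C8-C4 drops to a single bond. The product carries the trifluoromethyl group on a new double bond, as the E-alkene `C=C(CC/C=C/C(F)(F)F)OC` or as the Z-alkene `C=C(CC/C=C\C(F)(F)F)OC`.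

The bonds are the same on every path, and what we have to tell apart are names. The reacting atoms form a ring of six atoms, and that ring is either a chair or a boat. Each shape can lead to either alkene, which gives us four paths: the chair E-alkene path, the chair Z-alkene path, the boat E-alkene path and the boat Z-alkene path.

From the structures one would expect the trifluoromethyl group on C1 to be the deciding substituent. The forecaster pictured that group pseudo-equatorial on the way to the E-alkene and pseudo-axial on the way to the Z-alkene. The forecaster reasoned that a pseudo-axial group in the chair would suffer transannular repulsion with the methylene hydrogens and the methoxy-bearing carbon, and that the chair Z-alkene path would lie above the chair E-alkene path. The forecaster argued that the boat would lose staggering and eclipse the two allyl fragments, and that both boat paths would lie above both chair paths. The forecaster reasoned that the group would point toward the flagpole region in the boat leading to the Z-alkene and outward in the boat leading to the E-alkene, but the first of these is mistaken: the flagpole positions are on C2 and C8, and a pseudo-axial group on C1 points away from them. The forecaster expected that the boat Z-alkene path would lie above the boat E-alkene path.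

Unless something else is named, barriers are counted from the reactant at its lowest located minimum and given in electronic energy, in the gas phase, at ωB97M-V/def2-TZVP//B3LYP-D3(BJ)/def2-SVP. On the ranking of the four paths, the blind forecast that the barriers would rise in the order the chair E-alkene path, the chair Z-alkene path, the boat E-alkene path and the boat Z-alkene path holds: in rising order of the barrier in electronic energy above the reactant at its lowest located minimum at ωB97M-V/def2-TZVP//B3LYP-D3(BJ)/def2-SVP in the gas phase: the chair E-alkene path, 41.1 kcal/mol; the chair Z-alkene path, 43.5 kcal/mol; the boat E-alkene path, 46.5 kcal/mol; the boat Z-alkene path, 48.2 kcal/mol.

Now we walk up to each saddle point, and for what we read there, bond orders are Wiberg bond orders in the IAO basis and charges are IAO charges, at B3LYP-D3(BJ)/def2-SVP. In the chair leading to the E-alkene, C9-C4 at the transition state of the chair E-alkene path, 2.07 Å, is longer than C1-C6, 2.03 Å. In the chair leading to the Z-alkene, C9-C4 at the transition state of the chair Z-alkene path, 2.02 Å, and C1-C6, 2.00 Å, are about the same. The two boats come next: C9-C4 at the transition state of the boat E-alkene path, 2.19 Å, is longer than C1-C6, 2.13 Å, and C1-C6 at the transition state of the boat Z-alkene path, 2.19 Å, is longer than C9-C4, 2.11 Å. Setting the forming bond side by side across all four, we get this sequence: in rising order of the length of C9-C4 at the transition state: the chair Z-alkene path, 2.02 Å; the chair E-alkene path, 2.07 Å; the boat Z-alkene path, 2.11 Å; the boat E-alkene path, 2.19 Å. On position along the path, the transition state is central in all four paths. At C1 the two chairs have C1 with a charge of -0.16 e at the transition state of the chair E-alkene path and C1 with a charge of -0.17 e at the transition state of the chair Z-alkene path. The two boats have C1 with a charge of -0.18 e at the transition state of the boat E-alkene path and C1 with a charge of -0.18 e at the transition state of the boat Z-alkene path.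

Let us set the two chairs next to each other. The chair E-alkene path is favoured over the chair Z-alkene path, of the paths computed. For the size of that gap, the barrier in electronic energy above the reactant at its lowest located minimum at ωB97M-V/def2-TZVP//B3LYP-D3(BJ)/def2-SVP in the gas phase of the chair Z-alkene path lies 2.4 kcal/mol above that of the chair E-alkene path. Between chair and boat on the way to the E-alkene, the barrier in electronic energy above the reactant at its lowest located minimum at ωB97M-V/def2-TZVP//B3LYP-D3(BJ)/def2-SVP in the gas phase of the boat E-alkene path lies 5.4 kcal/mol above that of the chair E-alkene path.

Now the reaction energies. In rising order of the reaction energy in electronic energy between the reactant and the product, each at its lowest located minimum at ωB97M-V/def2-TZVP//B3LYP-D3(BJ)/def2-SVP in the gas phase: the boat E-alkene path, 0.6 kcal/mol, and the chair E-alkene path, 0.6 kcal/mol, about the same; the chair Z-alkene path, 3.0 kcal/mol, and the boat Z-alkene path, 3.2 kcal/mol, about the same. Does the reaction energy go along with the barrier here?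

Among the four paths, in three of the four pairs that differ in both, the lower barrier in electronic energy above the reactant at its lowest located minimum at ωB97M-V/def2-TZVP//B3LYP-D3(BJ)/def2-SVP in the gas phase goes with the lower reaction energy between the reactant and the product, each at its lowest located minimum, in the other one with the higher; in two further pairs the barrier differs though the reaction energy does not.

We turn to the bond that breaks. And the C1-C6 distance at the transition state, does it go along with the barrier?

Among the four paths, in every pair that differs in both, the lower barrier in electronic energy above the reactant at its lowest located minimum at ωB97M-V/def2-TZVP//B3LYP-D3(BJ)/def2-SVP in the gas phase goes with the shorter C1-C6 distance at the transition state; in one further pair the barrier differs though that distance does not.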